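State how high the barrier of `C[C:9](Cl)=[C:1]=O.CCC(C)=[C:6]=[O:4]>>CC/C(C)=[C:6]1/[C@@:9](C)(Cl)[C:1](=O)[O:4]1` is, and what each quoted number for it means. C9 carries a methyl group and a chlorine atom and is doubly bonded to C1, which also carries a doubly bonded oxygen. C6 is doubly bonded to O4 and to a carbon that bears a methyl group and an ethyl group. C9-C6 forms and C1-O4 forms, while C9-C1 and C6-O4 each drop to a single bond. The drawn product has a four-membered ring with an exocyclic carbon-carbon double bond.

The step drawn here, read from left to right, is a [2+2] cycloaddition of two ketenes to a 4-alkylidene beta-lactone (the diketene type).

From the structures one would expect the chlorine on C9 to make C1 more electrophilic and to lower the barrier against a plain alkylketene. The forecaster expected the ethyl and methyl groups to raise the nucleophilicity of the other ketene and to add a cost at C6. The new quaternary centre at C9 should cost some energy as well. The forecaster judged ketenes to be high in energy and expected the ester carbonyl and the alkene to make the step downhill. The forecaster expected the four-membered ring and the substituted alkene to reduce that gain.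

What follows is electronic energy at ωB97M-V/def2-TZVP on geometries from B3LYP-D3(BJ)/def2-SVP in the gas phase wherever nothing else is named, with each barrier counted from the separated molecules. The calculation gives a barrier in electronic energy above the separated molecules at ωB97M-V/def2-TZVP//B3LYP-D3(BJ)/def2-SVP in the gas phase that comes to 21.5 kcal/mol. On the height of this climb, the blind forecast of 20.0 kcal/mol for the barrier in electronic energy above the separated molecules at ωB97M-V/def2-TZVP//B3LYP-D3(BJ)/def2-SVP in the gas phase lies 1.5 kcal/mol under the calculated value and counts as a hit.

The other kinds of energy follow one at a time. Next comes a barrier in electronic energy with zero-point energy above the separated molecules at ωB97M-V/def2-TZVP//B3LYP-D3(BJ)/def2-SVP in the gas phase that comes to 22.1 kcal/mol. The list goes on with a barrier in enthalpy above the separated molecules at ωB97M-V/def2-TZVP//B3LYP-D3(BJ)/def2-SVP in the gas phase that comes to 21.7 kcal/mol, and going from electronic energy to enthalpy at B3LYP-D3(BJ)/def2-SVP in the gas phase moves the barrier, counted from the separated molecules, by 0.2 kcal/mol, which counts as about the same. The step after that yields a barrier in free energy (harmonic, 1 atm) above the separated molecules at ωB97M-V/def2-TZVP//B3LYP-D3(BJ)/def2-SVP in the gas phase that comes to 35.0 kcal/mol, and going from electronic energy to free energy (harmonic, 1 atm) at B3LYP-D3(BJ)/def2-SVP in the gas phase raises the barrier, counted from the separated molecules, by 13.4 kcal/mol.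

The treatment of low modes after Grimme gives each vibration an entropy between that of a harmonic oscillator and that of a free rotor, the closer to the rotor the softer the vibration, while zero-point energy and enthalpy stay harmonic. With that treatment the calculation arrives at a barrier in free energy (low modes after Grimme, 1 atm) above the separated molecules at ωB97M-V/def2-TZVP//B3LYP-D3(BJ)/def2-SVP in the gas phase that comes to 35.9 kcal/mol.

The standard state is the last thing to vary. The harmonic treatment then leaves a barrier in free energy (harmonic, 1 M) above the separated molecules at ωB97M-V/def2-TZVP//B3LYP-D3(BJ)/def2-SVP in the gas phase that comes to 33.1 kcal/mol. The low modes after Grimme come with a barrier in free energy (low modes after Grimme, 1 M) above the separated molecules at ωB97M-V/def2-TZVP//B3LYP-D3(BJ)/def2-SVP in the gas phase that comes to 34.0 kcal/mol.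

The step leads to the lactone, and the reaction energy closes the answer. The path ends with a -34.6 kcal/mol reaction energy in electronic energy between the minima at the two ends of the path at ωB97M-V/def2-TZVP//B3LYP-D3(BJ)/def2-SVP in the gas phase. Beside it stands a -31.5 kcal/mol reaction energy in electronic energy between the minima at the two ends of the path at B3LYP-D3(BJ)/def2-SVP in the gas phase. The third figure is a -39.1 kcal/mol reaction energy in electronic energy between the separate, relaxed molecules of the two sides at ωB97M-V/def2-TZVP//B3LYP-D3(BJ)/def2-SVP in the gas phase. The blind forecast of -25.0 kcal/mol for the reaction energy in electronic energy between the separate, relaxed molecules of the two sides at ωB97M-V/def2-TZVP//B3LYP-D3(BJ)/def2-SVP in the gas phase lies 14.1 kcal/mol over the calculated value.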